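A: On seeing `NC(=O)[CH2:7]/[CH:5]=[CH:9]\[CH:3]=[CH2:8]` next to `NC(=O)/[CH:7]=[CH:5]/[CH:9]=[CH:3]\[CH3:8]`, the forecaster thought of a thermal shift of one hydrogen across the diene. H7 sits on C7, the carbon that also carries the amide group. In the product it sits on C8, which has become a methyl group.

B: Read the bonds off for me.

A: H7-C7 breaks and H7-C8 forms. C7-C5 rises to a double bond, and C9-C3 rises to a double bond as well. C5-C9 drops to a single bond, and C3-C8 drops to a single bond. The product has both double bonds in a row with the carbonyl group.

B: What did the forecaster make of the barrier?

A: The forecaster reasoned that shifts of this kind are slow, since the hydrogen would have to pass through a partly bonded position while the diene reorganises. It expected the amide group to bring the cost down somewhat. The forecaster argued that the group would spread out negative character building on C7 as the hydrogen leaves. It also expected the added conjugation in the product to make the step release energy.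

B: And the geometry at the saddle point?

A: The forecaster thought that a step of this sort should stretch the breaking bond less than the forming bond is still stretched. The forecaster judged that the cyclic arrangement would keep both distances close to those of a hydrogen in mid-transfer. Its guess for the position of the transition state was central.

B: Then on to the optimised saddle point, the one with the amide carbonyl group s-trans to the forming C7-C5 double bond. Where is H7 relative to the carbon it is heading for?

A: The structure has an H7-C8 distance of 1.44 Å at the transition state, and the forecast of 1.48 Å for H7-C8 came out 0.04 Å too long, which counts as a hit.

B: What about the carbon that it leaves?

A: At the start the path shows an H7-C7 distance of 1.10 Å at the reactant end of the path. The saddle point has an H7-C7 distance of 1.43 Å at the transition state. For this bond, the forecast of 1.38 Å for H7-C7 came out 0.05 Å too short, which counts as a hit.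

B: Is the vibration at the saddle point really the motion of that hydrogen?

A: The structure has a single imaginary frequency of 1583i cm-1. Within that mode, H7-C8 makes up 49% of the stretching of the two forming and breaking bonds in the imaginary mode.

B: Distances are one gauge. How do the bond orders look, and how are they defined?

A: A word on definitions: by bond order is meant the Wiberg bond order in the IAO basis, by charge the IAO charge, at B3LYP-D3(BJ)/def2-SVP. The hydrogen carries an H7-C8 bond order of 0.45 at the transition state and an H7-C7 bond order of 0.46.

B: What of the carbon chain?

A: Along the chain the calculation finds a C7-C5 bond order of 1.32 and a C5-C9 bond order of 1.49. Next to them stand a C9-C3 bond order of 1.42 and a C3-C8 bond order of 1.41.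

B: How far along is the transfer in terms of progress?

A: H7-C7 stands at 51% of its change in bond order, and H7-C8 stands at 47% of its change in bond order. The two forming and breaking bonds have made 49% of their change in bond order on average. On where the saddle point lies, the blind forecast that the transition state would be central holds: the saddle point is central.

B: Does anything happen in separate phases along the path?

A: Along the path H7-C7 and H7-C8 change together, and the path runs in one stage.

B: Now the energies. What is the convention?

A: Throughout, the level is ωB97X-D/def2-SVP//B3LYP-D3(BJ)/def2-SVP in the gas phase and the energies are given in electronic energy, unless something else is named; a barrier is counted from the reactant at its lowest located minimum. The two sides are separated by a reaction energy of -4.3 kcal/mol in electronic energy between the separate, relaxed molecules of the two sides at ωB97X-D/def2-SVP//B3LYP-D3(BJ)/def2-SVP in the gas phase.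

B: Does a continuum solvent touch the barrier?

A: With the polar medium, going from the gas phase to the SMD (solvation model based on density) continuum model of acetonitrile at B3LYP-D3(BJ)/def2-SVP, in electronic energy, moves the barrier, counted from the reactant at its lowest located minimum, by 0.7 kcal/mol, which counts as about the same.

B: How high is the climb itself?

A: With the triple-zeta basis the calculation gives a barrier of 37.2 kcal/mol in electronic energy above the reactant at its lowest located minimum at ωB97X-D/def2-TZVP//B3LYP-D3(BJ)/def2-SVP in the gas phase. The reference value is a barrier of 35.5 kcal/mol in electronic energy above the reactant at its lowest located minimum at ωB97X-D/def2-SVP//B3LYP-D3(BJ)/def2-SVP in the gas phase. The blind forecast of 35.0 kcal/mol for the barrier in electronic energy above the reactant at its lowest located minimum at ωB97X-D/def2-SVP//B3LYP-D3(BJ)/def2-SVP in the gas phase came out 0.5 kcal/mol too low, which counts as a hit.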